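Question: for the rearrangement `C[CH:9]([CH:1]=O)[C:3]1(C)C[CH:4]1O>>C/[CH:9]=[C:3](/C)C[CH:4](O)[CH:1]=O`, how high is the barrier, how long are the bonds to the migrating carbon at the saddle point, and where between the two sides does the saddle point stand?

The forecaster thought at once of a four-centred shift of a carbon group, and it reasoned that a shift of this kind should be costly. The forecaster argued that opening the three-membered ring would give back part of that cost. It reasoned further that a formyl carbon could migrate with the help of its own carbonyl group, so that the barrier should stay below the price of breaking a carbon-carbon bond outright. The forecaster pictured the migrating carbon between its old and its new partner with partial bonds to both. Because both of these bonds go to the same carbon, it expected them to be long and alike in length. The forecaster judged the driving force from ring opening to be moderate, and it concluded that the transition state would be central.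

What can be read off the structures is this. In the reactant `C[CH:9]([CH:1]=O)[C:3]1(C)C[CH:4]1O`, C9 bears a methyl group and the formyl carbon C1, and it is bonded to C3. C3 bears a methyl group as well and is one corner of a three-membered ring; the other corners are a methylene carbon and C4, which bears the hydroxyl group. In the product `C/[CH:9]=[C:3](/C)C[CH:4](O)[CH:1]=O` the ring is gone. C4-C3 breaks, C1-C9 breaks, and C4-C1 forms, so the formyl group now stands on the carbon that bears the hydroxyl group. C3-C9 rises to a double bond. The four atoms C1, C9, C3 and C4 make up the ring of reacting atoms at the transition state.

Geometry comes next. The calculation gives C4-C3 at 2.09 Å and C1-C9 at 1.65 Å and C4-C1 at 1.94 Å at the transition state. On the two bonds to the migrating carbon: C1-C9 at the transition state, 1.65 Å, is shorter than C4-C1, 1.94 Å.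

A word on the measures used for the bonds: charges are IAO charges and bond orders are Wiberg bond orders in the IAO basis, at B3LYP-D3(BJ)/def2-SVP on the data set's geometries. On how far each bond has come: C4-C3 has made 79% of its change in bond order at the transition state, and C1-C9 has made 23% of its change in bond order. For the new bond, C4-C1 has made 61% of its change in bond order. The bond between the two carbons of the coming alkene shows a C3-C9 bond order of 1.12. For the three bonds as a group, on average the three forming and breaking bonds stand at 54% of their change in bond order. The charges that the calculation gives on the ring atoms are C3 with a charge of 0.20 e and C9 with a charge of -0.14 e.

Now the energies, with their convention: unless something else is named, an energy here is an electronic energy at B3LYP-D3/TZVP in the gas phase, and a barrier is counted from the reactant as the data set optimised it on its own. The RGD1 data set gives the energies, at B3LYP-D3/TZVP; ours, on the set's geometries, are the bond orders and charges, at B3LYP-D3(BJ)/def2-SVP; the set assigned the saddle point to this reaction with a trained classifier, and it reports no path followed from it at a DFT level. The data set lists this step in the opposite direction: the side told here as the reactant is the one that it lists as the product, and the barrier told here is counted from the data set's own energies of the saddle point and of that side. For the climb to the saddle point the calculation gives a 50.7 kcal/mol barrier in electronic energy at B3LYP-D3/TZVP in the gas phase (above the reactant as the data set optimised it on its own). Between the two sides it gives a reaction energy of -10.3 kcal/mol in electronic energy at B3LYP-D3/TZVP in the gas phase (between the molecules of the two sides, each as the data set optimised it on its own). For the way back it gives a reverse barrier in electronic energy at B3LYP-D3/TZVP in the gas phase (above the product as the data set optimised it on its own) that comes to 61.1 kcal/mol.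

The verdicts follow, item by item. On the barrier: the blind forecast of 38.0 kcal/mol for the barrier in electronic energy at B3LYP-D3/TZVP in the gas phase (above the reactant as the data set optimised it on its own) came out 12.7 kcal/mol too low. On the bond that the formyl carbon gives up: the blind forecast of 2.20 Å for C1-C9 at the transition state came out 0.55 Å too long. On the bond that it makes: the forecast of 2.20 Å for C4-C1 came out 0.26 Å too long. On the position of the saddle point: the blind forecast that the transition state would be central holds: the saddle point is central.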